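`CO[c:3]1oc(=O)[cH:9][cH:1][cH:7]1.CS[C:6]#[CH:2]>>CO[C@@:3]12OC(=O)[C@@H:9]([CH:1]=[CH:7]1)[CH:2]=[C:6]2SC`

`O=c1o[c:3](C(F)(F)F)[cH:7][cH:1][cH:9]1.CS[C:6]#[CH:2]>>CS[C:6]1=[CH:2][C@@H:9]2C(=O)O[C@@:3]1(C(F)(F)F)[CH:7]=[CH:1]2`

One class holds both reactions shown: taken from left to right as drawn, either one is a Diels-Alder reaction of a 2-pyrone with an alkyne.

One group separates the two structures: the methoxy member carries a methoxy group on C3 of the pyrone ring, and the trifluoromethyl member carries a trifluoromethyl group on that carbon. On the left-hand side of each reaction stand two molecules: the substituted pyrone, a six-membered ring of C3, the ring oxygen, the carbonyl carbon, C9, C1 and C7, and the alkyne, with a methylthio group on C6 and a hydrogen on C2. On the right-hand side stands one molecule, a bridged bicyclic lactone with C3 and C9 as its bridgeheads. The right-hand side has two bonds that the left-hand side lacks: C9-C2 and C3-C6, which close a new six-membered ring of C3, C6, C2, C9, C1 and C7. No bond between two atoms is gone in either reaction. C9-C1 and C7-C3 each drop to a single bond, C1-C7 rises to a double bond, and the C2-C6 triple bond of the alkyne is a double bond in the product. The changed group sits directly on C3 on both sides, an atom that takes one of the new bonds. In the pyrone it stands beside the ring oxygen and C7, and in the product its carbon C3 is also bonded to C6. C9, which takes the other new bond, is further off.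

Which member has the lower, that is the more negative, reaction energy is said only for differences above 1.0 kcal/mol; what is compared throughout is the electronic reaction energy at B3LYP-D3(BJ)/def2-SVP; structures are not part of the comparison: reactants and products are the gas-phase ones in both media; a reaction energy is, for both members, the difference between the separate, relaxed molecules of the two sides, left-hand side subtracted from right-hand side.

In the gas phase, -33.5 kcal/mol is computed as the reaction energy of the methoxy member, -38.9 kcal/mol as that of the trifluoromethyl member; the trifluoromethyl member's reaction energy is the lower of the two, by 5.4 kcal/mol.

Taken in a conductor-like polarizable continuum model of acetonitrile, the reaction energy is -32.4 kcal/mol in the methoxy member's case and -37.2 kcal/mol in the trifluoromethyl member's: the trifluoromethyl member is lower in reaction energy by 4.8 kcal/mol.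

On paper, the trifluoromethyl member's reaction forwards and the methoxy member's backwards add up to an exchange, whose energy is the trifluoromethyl member's reaction energy less the methoxy member's.

Putting the conductor-like model of acetonitrile in place of the gas phase shifts the methoxy member's reaction energy by +1.1 kcal/mol and the trifluoromethyl member's by +1.7 kcal/mol; with its sign, the difference is -5.4 kcal/mol before and -4.8 kcal/mol after the change, 0.6 kcal/mol apart.

For 533 pairs from 315 reactions of the class, the median sizes are 2.0 kcal/mol for the shift of a reaction energy and 0.5 kcal/mol for the change of a difference; in eight pairs out of ten the change stays at 0.9 kcal/mol or less; 414 pairs can be ranked in the gas phase, and in the conductor-like model of acetonitrile the ranking is unchanged in 383, reversed in none and lost, as too close, in 31; this pair is part of that count.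

Given a further pair from this class, the difference in the gas phase serves as the estimate in the conductor-like model of acetonitrile, to within 0.9 kcal/mol eight times out of ten; of the 414 ranked pairs the ranking survives in 383; for a single reaction energy the median shift is 2.0 kcal/mol, two times the difference's 0.5 kcal/mol or more; the accuracy of the continuum model is not what these counts test.

This pair's own difference changes by 0.6 kcal/mol between the two settings, within the rule's 0.9 kcal/mol; the trifluoromethyl member stays the lower member, in the gas phase and in the conductor-like model of acetonitrile.

How often such an estimate holds was counted on some computed cases of the class; for further cases it may hold less often.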